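`C[N+:8]([B-:9](F)(F)[CH2:6][C:5](c1cccc(C#N)c1)=[CH2:3])=[CH2:2]>>C[N:8]([B:9](F)F)[CH2:2][CH2:3][C:5](c1cccc(C#N)c1)=[CH2:6]`

`C[N+:8]([B-:9](F)(F)[CH2:6][C:5](C(F)F)=[CH2:3])=[CH2:2]>>C[N:8]([B:9](F)F)[CH2:2][CH2:3][C:5](C(F)F)=[CH2:6]`

Read from left to right, both reactions drawn here are of one class: each is a transfer of the allyl group from boron to the imine carbon within the adduct of an allylborane with an imine, over a ring of six, giving an aminoborane.

What stays the same in the 3-cyanophenyl member and the difluoromethyl member is the reacting core. N8 carries a methyl group and a formal positive charge, and it is doubly bonded to the methylene carbon C2. N8 is also bonded to B9, which bears a formal negative charge and two fluorines. B9 holds the allyl group through C6, a methylene carbon joined to C5, and C5 is doubly bonded to the end methylene carbon C3. The six atoms of the ring are C2, C3, C5, C6, B9 and N8. In each reaction, C3-C2 forms and C6-B9 breaks. C3-C5 drops to a single bond, C5-C6 rises to a double bond, and N8-C2 drops to a single bond.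

The one group that is changed sits on C5. The 3-cyanophenyl member has a benzene ring there, with a cyano group at the meta position; the difluoromethyl member has a carbon bearing two fluorines and one hydrogen. C5 itself neither gains nor loses a neighbour, and it stands next to C3 and C6, the carbons where a bond forms and a bond breaks.

Each product is an open chain. N8, now uncharged, carries the methyl group, B9 with its two fluorines, and C2. C2 is joined to C3, C3 to C5, and C5 bears the changed group and a double bond to the end methylene carbon C6.

Both levels use one set of geometries, optimised at B3LYP-D3(BJ)/def2-SVP; which barrier is the lower is said only for gaps over 1.0 kcal/mol; the numbers compared are electronic energies in the gas phase; a barrier means, for both members, the height above the reactant at its lowest located minimum.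

The 3-cyanophenyl member comes to a barrier of 8.0 kcal/mol at M06-2X/def2-TZVP, the difluoromethyl member to one of 10.3 kcal/mol, a gap of 2.3 kcal/mol with the 3-cyanophenyl member as the lower.

At ωB97M-V/def2-TZVP, the 3-cyanophenyl member has a barrier of 8.9 kcal/mol and the difluoromethyl member one of 11.3 kcal/mol: the 3-cyanophenyl member has the lower barrier, by 2.4 kcal/mol.

Between M06-2X/def2-TZVP and ωB97M-V/def2-TZVP the two barriers move by +0.9 kcal/mol (the 3-cyanophenyl member) and +1.0 kcal/mol (the difluoromethyl member): the gap (the difluoromethyl member's barrier less the 3-cyanophenyl member's) goes from +2.3 kcal/mol to +2.4 kcal/mol and so moves by 0.1 kcal/mol.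

Across 213 counted pairs of 158 reactions in this class, a barrier's move has a median size of 0.9 kcal/mol, a gap's move one of 0.2 kcal/mol, and eight of ten gaps move by no more than 0.4 kcal/mol; of the 151 pairs whose gap is called at M06-2X/def2-TZVP, the order at ωB97M-V/def2-TZVP is the same in 148, the reverse in none and too close to call in 3; this pair is one of those counted.

Should a further pair of this class come up, the gap at ωB97M-V/def2-TZVP is estimated as the gap at M06-2X/def2-TZVP, plus or minus 0.4 kcal/mol in eight cases of ten; a single barrier is another matter: its median move, 0.9 kcal/mol, is at least twice the gap's, 0.2 kcal/mol; the 0.4 kcal/mol comes from the spread of the gaps' moves and says nothing of the error of either level.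

Here the gap moves by 0.1 kcal/mol, which is within the allowance of 0.4 kcal/mol; the 3-cyanophenyl member has the lower barrier at M06-2X/def2-TZVP and at ωB97M-V/def2-TZVP alike: the order holds.

How often such an estimate holds was counted on some computed cases of the class; for further cases it may hold less often.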